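`C/[C:5](N)=[C:8](\C)C/[N:1]=[CH:3]/N`

Step to work through, with an amino group and a methyl group on C5, and a methyl group and a methylene link on C8: `C/[C:5](N)=[C:8](\C)C/[N:1]=[CH:3]/N>>C[C:5]1(N)[CH:3](N)[N:1]2C[C:8]21C`. The steps of one class all share one pattern of changing bonds between the same elements; in this step a carbon-carbon bond forms, a carbon-nitrogen bond forms, a carbon-carbon double bond becomes a single bond and a carbon-nitrogen double bond becomes a single bond; the members are steps that start from one molecule, taken from a public data set and computed anew. Of a structure only the changing bonds, and which of them have an atom in common, decide on membership; 9 non-hydrogen atoms is the largest member's size.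

The reactant is one open chain holding two double bonds, C5-C8 and C3-N1. A single methylene carbon separates C8 from N1. C5 and C8 carry no hydrogen. N1 has just that methylene link and its double bond to C3, and C3 bears one hydrogen and a second amino group, which makes C3 and N1 part of an amidine unit. In this step C5-C3 forms and C8-N1 forms. C5-C8 drops to a single bond, and C3-N1 drops to a single bond. At the saddle point C5, C8, N1 and C3 make up a ring of four reacting atoms. The product is a bicycle: a four-membered ring of C5, C3, N1 and C8 and a three-membered ring of N1, the methylene carbon and C8, fused at the new C8-N1 bond. N1 now bears three carbons: C3, C8 and the methylene carbon. C3 is a saturated carbon with its hydrogen and amino group, bonded to C5 and N1.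

Barriers from the minimum at the reactant end of the path, in electronic energy, in the gas phase, on geometries optimised at B3LYP-D3(BJ)/def2-SVP. This step's barrier is 79.6 kcal/mol at B3LYP-D3(BJ)/def2-SVP and 79.1 kcal/mol at ωB97M-V/def2-TZVP: it moves by -0.5 kcal/mol. In its class, 91 steps computed alike, the same change comes to -2.8 kcal/mol in the median and to between -6.6 kcal/mol and +1.3 kcal/mol in eight of ten: this step lies inside that span. The class moves by -2.8 kcal/mol in the median, by less than its allowance; on a single step the median may help or not; for a next step of this class computed alike, add the class's median to its barrier at B3LYP-D3(BJ)/def2-SVP and allow 4.1 kcal/mol either way for the barrier at ωB97M-V/def2-TZVP: of the steps counted, eight of ten or more bear that out. If nothing is added, this step's barrier at B3LYP-D3(BJ)/def2-SVP is 0.5 kcal/mol off the one at ωB97M-V/def2-TZVP; the class's median added gives a sum of 76.8 kcal/mol, 2.3 kcal/mol away: within the allowance; for this one step adding the median widens the miss. This step is itself among the 91 steps counted.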